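At the reactant end two molecules stand apart on the page, and no new bond is drawn: `CCC[C:8]#[N+:6][S-:3].C[C:1]#[C:5]C(F)(F)F>>CCC[c:8]1[n:6][s:3][c:1](C)[c:5]1C(F)(F)F`. The step drawn here, read from left to right, is a 1,3-dipolar cycloaddition of a nitrile sulfide to an alkyne. Take from the drawing only what it shows. In the nitrile sulfide a propyl chain ends at C8, C8 has a triple bond to N6, and N6 has a single bond to S3. N6 carries a formal positive charge and S3 a formal negative charge. In the alkyne a triple bond joins C1 and C5, a methyl group sits on C1, and the trifluoromethyl group sits on C5. The right-hand side holds a five-membered ring. Its atoms, going round, are C8, N6, S3, C1 and C5. Two bonds form to close that ring: C8-C5 and S3-C1. The propyl chain stays on C8, the methyl group on C1 and the trifluoromethyl group on C5. A drawing settles no distance and no energy, and those need a convention. Unless something else is named, an energy here is an electronic energy at B3LYP-D3(BJ)/def2-SVP in the gas phase, and a barrier is counted from the complex of the two partners. By bond order is meant the Wiberg bond order in the IAO basis.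

Look at C8 and C5, then at S3 and C1: how far apart are they at the opening of the stretch in which these bonds change? In the calculation, at 2% of the stretch of the path in which the bonds change the electronic energy at B3LYP-D3(BJ)/def2-SVP in the gas phase is 8.3 kcal/mol above the complex of the two partners, with C8-C5 at 2.69 Å (bond order 0.05), S3-C1 at 2.94 Å (0.08).

Where, then, is the transition state? The transition state comes at 25% of the stretch of the path in which the bonds change. Is that early or late, judged by the bonds? Judged by how far the bond changes have come, the transition state is early. And how high is this saddle point? The calculation finds a barrier in electronic energy above the complex of the two partners at B3LYP-D3(BJ)/def2-SVP in the gas phase that comes to 11.7 kcal/mol, and beside it stands a barrier in electronic energy above the complex of the two partners at ωB97M-V/def2-TZVP//B3LYP-D3(BJ)/def2-SVP in the gas phase that comes to 14.2 kcal/mol.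

Do C8-C5 and S3-C1 change together or one after the other? At the transition state, S3-C1 and C8-C5 are about equally far along. Does an intermediate interrupt the path? The path has a single stage.

And C8-C5 and S3-C1 at the close of the stretch: what lengths and bond orders do they show? Here the calculation has it that at 100% of the stretch of the path in which the bonds change the electronic energy at B3LYP-D3(BJ)/def2-SVP in the gas phase is 60.4 kcal/mol below the complex of the two partners, with C8-C5 at 1.50 Å (bond order 1.15), S3-C1 at 1.82 Å (1.13). At 100% of that stretch the path is not yet at its end: the energy there lies 13.4 kcal/mol above the minimum at the product end of the path. The reaction as a whole carries a reaction energy in electronic energy between the minima at the two ends of the path at B3LYP-D3(BJ)/def2-SVP in the gas phase that comes to -73.8 kcal/mol.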